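All the forecaster could see were the drawn structures, the bonds that change, the level and the medium, and it saw no number from the calculation. The step as drawn is `CC(C)OC/[CH:3]=[O+:2]/[BH3-:6]>>CC(C)OC[CH2:3][O:2][BH2:6]`. The step drawn here, read from left to right, is a hydride shift from boron to carbon in the Lewis adduct of a borane and a carbonyl compound.

A chemist can read a good deal off that drawing. In the reactant, B6 is joined to O2 and carries H6 and two further hydrogens. O2 is joined to C3 by a double bond, with a formal positive charge on O2 and a formal negative charge on B6. C3 carries one hydrogen and a methylene group, and that methylene group leads through an ether oxygen to an isopropyl group. In the drawn product the formal charges are gone. The former H6 now sits on C3, so H6-C3 forms and B6-H6 breaks in the same step. C3-O2 drops to a single bond, and B6 stays joined to O2 with its two remaining hydrogens.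

The forecaster reasoned that boron on O2 would make C3 strongly electrophilic. It thought that the ether oxygen on the neighbouring carbon would pull electron density inductively and lower the barrier. The forecaster argued that a weak dative bond and a boron-hydrogen bond would be traded for a strong carbon-hydrogen bond and a very strong boron-oxygen bond. It expected a large driving force from that exchange. The forecaster concluded that such a step should have a low barrier and an early transition state. The boron-hydrogen bond should be only modestly stretched at that point, while the new carbon-hydrogen bond should still be long. From this it guessed one figure for the barrier and one for each of the two distances.

Now to the calculation. Energies are given in electronic energy with zero-point energy at ωB97X-D/def2-TZVP//B3LYP-D3(BJ)/def2-SVP in the gas phase, unless something else is named, and a barrier is counted from the reactant at its lowest located minimum. Start with the overall balance of the step, for which the calculation arrives at a reaction energy in electronic energy with zero-point energy between the separate, relaxed molecules of the two sides at ωB97X-D/def2-TZVP//B3LYP-D3(BJ)/def2-SVP in the gas phase that comes to -38.3 kcal/mol. The path has a single stage. Over it the climb comes out as a 12.4 kcal/mol barrier in electronic energy with zero-point energy above the reactant at its lowest located minimum at ωB97X-D/def2-TZVP//B3LYP-D3(BJ)/def2-SVP in the gas phase. The blind forecast of 9.0 kcal/mol for the barrier in electronic energy with zero-point energy above the reactant at its lowest located minimum at ωB97X-D/def2-TZVP//B3LYP-D3(BJ)/def2-SVP in the gas phase was 3.4 kcal/mol too low.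

The geometry at the top of that climb is the next thing to read, one bond at a time. Take the bond being made, with H6-C3 measuring 1.10 Å at the product end of the path. The optimised structure has H6-C3 measuring 2.08 Å at the transition state. The forecast of 1.45 Å for H6-C3 was 0.63 Å too short. The other bond to look at is the one that has to break, with B6-H6 measuring 1.22 Å at the reactant end of the path. The computed geometry then shows B6-H6 measuring 1.25 Å at the transition state. The forecast of 1.38 Å for B6-H6 was 0.13 Å too long.

Bond orders and charges give a second reading of the same structures. Charges are IAO charges and bond orders are Wiberg bond orders in the IAO basis, at B3LYP-D3(BJ)/def2-SVP. The calculation assigns a bond order of 0.07 for H6-C3 at the transition state and a bond order of 0.87 for B6-H6. Around the oxygen it has a bond order of 1.53 for C3-O2 and a bond order of 0.56 for B6-O2. On the boron end there is B6 with a charge of -0.25 e at the reactant end of the path, and then B6 with a charge of -0.19 e at the transition state. The moving hydrogen shows H6 with a charge of -0.02 e at the reactant end of the path, and then H6 with a charge of -0.03 e at the transition state. The receiving carbon has C3 with a charge of 0.27 e at the reactant end of the path, and then C3 with a charge of 0.31 e at the transition state.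

That leaves the question of where on the path the saddle point lies. H6-C3 has made 4% of its change in bond order, and B6-H6 has made 10% of its change in bond order. On average the two forming and breaking bonds stand at 7% of their change in bond order. The blind forecast that the transition state would be early holds: the transition state is early.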